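`CS[C:2](=[S:1])[O:8][CH2:6][CH2:4]CC#N>>CS[C:2]([SH:1])=[O:8].N#CC[CH:4]=[CH2:6]`

`CS[C:2](=[S:1])[O:8][CH2:6][CH2:4]F>>CS[C:2]([SH:1])=[O:8].F[CH:4]=[CH2:6]`

The pair shown is made of two reactions of a single class: each time, from left to right as drawn, a Chugaev elimination.

The two structures differ in the group on C4: the cyanomethyl member carries a cyanomethyl group there, the fluoro member a fluorine atom. On the left-hand side of each reaction stands a single molecule. C4, which bears H4, is bound to C6, and C6 is bound through O8 to C2. C2 has a double bond to S1 and carries a methylthio group. On the right-hand side of each reaction stand two molecules. One is the same in both members: C2 bears O8 as a carbonyl oxygen, S1 as a thiol sulfur with the former H4 on it, and the methylthio group. The other is an alkene built on C4 and C6: `[CH2:6]=[CH:4]CC#N` in the cyanomethyl member, `[CH2:6]=[CH:4]F` in the fluoro member. H4-S1 forms, H4-C4 breaks and C6-O8 breaks. C4-C6 rises to a double bond, O8-C2 rises to a double bond, and C2-S1 drops to a single bond. The changed group stands on C4 on both sides, so it sits on an atom whose bonds change: a saturated carbon on the left, an alkene carbon on the right. In the fluoro member the fluorine atom itself is bound to C4; in the cyanomethyl member a methylene carbon is bound to C4, and the cyano group lies one atom further off.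

Structures are not part of the comparison: reactants and products are the gas-phase ones in both media; right-hand side less left-hand side, taken between the separate, relaxed molecules of the two sides: that is either member's reaction energy; which member has the lower, that is the more negative, reaction energy is said only for differences above 1.0 kcal/mol; the reaction energies compared are electronic ones, from the single level B3LYP-D3(BJ)/def2-SVP.

Taken in the gas phase, the reaction energy is 16.0 kcal/mol in the cyanomethyl member's case and 12.1 kcal/mol in the fluoro member's: a difference of 3.9 kcal/mol, and the fluoro member lies lower.

For the reaction energy in a conductor-like polarizable continuum model of acetonitrile the calculation returns 15.6 kcal/mol for the cyanomethyl member and 11.9 kcal/mol for the fluoro member: the fluoro member is lower in reaction energy by 3.7 kcal/mol.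

The fluoro member's reaction energy less the cyanomethyl member's equals the energy of an exchange on paper, in which the fluoro member's reaction runs forwards and the cyanomethyl member's backwards.

Putting the conductor-like model of acetonitrile in place of the gas phase shifts the cyanomethyl member's reaction energy by -0.4 kcal/mol and the fluoro member's by -0.2 kcal/mol; the difference between the two changes by 0.2 kcal/mol, from -3.9 kcal/mol to -3.7 kcal/mol.

Within the class (124 counted pairs from 141 reactions), this change of medium shifts a reaction energy by 1.2 kcal/mol and the difference within a pair by 0.6 kcal/mol, median sizes; in eight pairs out of ten the difference changes by at most 1.2 kcal/mol; ranking is possible in the gas phase for 96 pairs: in the conductor-like model of acetonitrile the ranking comes out the same in 84, opposite in none, too close to call in 12; this pair is one of the pairs counted for the class.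

Given a further pair from this class, the difference in the conductor-like model of acetonitrile can be put equal to the one in the gas phase, a rule that is off by 1.2 kcal/mol or less eight times out of ten; the lower member stays the lower in 84 of 96 pairs that can be ranked; one reaction energy alone shifts by 1.2 kcal/mol in the median, at least double the 0.6 kcal/mol of a difference; what is measured is the change of medium, not the error of the continuum model.

Held against that rule, this pair's difference changes by 0.2 kcal/mol, within the rule's 1.2 kcal/mol; and the fluoro member keeps the lower reaction energy from the gas phase to the conductor-like model of acetonitrile.

How often such an estimate holds was counted on some computed cases of the class; for further cases it may hold less often.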